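`C=[C:13](C(C)=[C:8]=[NH:3])[CH2:5][OH:10]>>[O:10]=[CH2:5].C=[C:13]1C(C)=[C:8]1[NH2:3]` is the first reaction and `[H]/N=[C:14](/C[O:2][CH:7]=O)[N:1]=C>>[H]/N=[C:14]1/C[O:2]1.C=[N:1][CH:7]=O` is the second reaction. Which of the two has the higher barrier, the allylic alcohol that splits off formaldehyde while it closes a three-membered carbon ring, or the formate ester that hands its formyl group to a nitrogen while it closes an oxirane, and is the gap between them the same in electronic energy and in free energy?

Start with the first reaction. The reactant `C=[C:13](C(C)=[C:8]=[NH:3])[CH2:5][OH:10]` is an open chain built around C13. C13 carries three things: a terminal methylene group through a double bond, the hydroxymethyl group made of C5, O10 and H10, and a carbon that bears a methyl group. That methyl-bearing carbon is doubly bonded to C8, and C8 is doubly bonded in turn to N3, which keeps one hydrogen of its own. One side of the molecule is an allylic alcohol, the other a ketenimine. Two bonds form and two break. C13-C8 forms, N3-H10 forms, C5-C13 breaks and O10-H10 breaks. Besides, C5-O10 rises to a double bond and N3-C8 drops to a single bond. The reacting atoms C13, C5, O10, H10, N3 and C8 form a ring of six at the transition state. Out come formaldehyde `[O:10]=[CH2:5]`, made of C5 and O10, and the amine `C=[C:13]1C(C)=[C:8]1[NH2:3]`. In the amine, C13, the methyl-bearing carbon and C8 make up a three-membered ring that was absent at the start. The terminal methylene group still sits on C13 outside the ring, the double bond between the methyl-bearing carbon and C8 is now inside it, and N3 has become an amino group with two hydrogens, its old one and the former H10. The bonds to hydrogen in the reactant count off the drawing like this: two on the terminal methylene group, two on C5, three on the methyl group, one on O10 and one on N3, nine in all.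

Now the second reaction. Its reactant `[H]/N=[C:14](/C[O:2][CH:7]=O)[N:1]=C` is built around C14. C14 is doubly bonded to an imine nitrogen that bears one hydrogen, singly bonded to N1, and singly bonded to a methylene carbon. N1 carries a terminal methylene group through a double bond. The methylene carbon next to C14 is tied to O2, and O2 is tied to the formyl carbon C7; this end of the molecule is a formate ester. Two bonds form and two break here as well. C7-N1 forms, C14-O2 forms, C7-O2 breaks and C14-N1 breaks. The formyl group moves from O2 to N1, and C14 trades N1 for O2. The reacting atoms C7, N1, C14 and O2 form a ring of four at the transition state. The products are `[H]/N=[C:14]1/C[O:2]1`, a three-membered ring of C14, the methylene carbon and O2 with the imine nitrogen still doubly bonded to C14 outside the ring, and `C=[N:1][CH:7]=O`, in which N1 keeps its methylene group and now bears C7. The bonds to hydrogen in the reactant are one on the imine nitrogen, two on the methylene carbon next to C14, one on C7 and two on the methylene group of N1, six in all. Each of these hydrogens is attached to the same atom in the products.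

Both reactants are open chains with nitrogen in a double bond and an oxygen two bonds away from the central carbon. Each closes a three-membered ring and sends off a fragment with a carbonyl group. The differences are plain too. The ring of the first reaction is all carbon, that of the second contains oxygen. The first reaction cuts a carbon-carbon bond and passes a hydrogen from oxygen to nitrogen; the second passes a whole formyl group from oxygen to nitrogen and cuts a carbon-nitrogen bond. Read off the two lists of changing bonds, in the first reaction a hydrogen is among the atoms whose bonds form or break, in the second reaction none is; both start from one molecule and end as more than one.

All barriers here stand at ωB97M-V/def2-TZVP on geometries from B3LYP-D3(BJ)/def2-SVP in the gas phase; each barrier is counted from the minimum at the reactant end of the path. Zero-point and thermal terms come from a frequency calculation at B3LYP-D3(BJ)/def2-SVP, at 298.15 K. The first reaction's barrier in kcal/mol: electronic energy 80.3; with zero-point energy 76.1; enthalpy 76.0; free energy (harmonic, 1 atm) 76.2; free energy (low modes after Grimme, 1 M) 76.1. For the second reaction, in kcal/mol: 76.7 in electronic energy, 73.9 with zero-point energy, 73.6 as an enthalpy, 75.2 as a free energy (harmonic, 1 atm), 74.6 as a free energy (low modes after Grimme, 1 M). From 1 atm to 1 M neither free-energy barrier moves: in each reaction one species becomes one saddle point. What is left of the last step once the standard state is set aside, about 0.0 in the first reaction and about -0.6 kcal/mol in the second, is the low modes' treatment after Grimme.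

H10 leaves O10 for N3, and among the 250 reactions from one molecule, where a hydrogen goes from oxygen to nitrogen, the zero-point step has a median of -3.2 and its first and last tenth at -4.1 and -2.3 kcal/mol: the first reaction's, -4.2 kcal/mol, lies below the first. In the formyl transfer from O2 to N1, among the 2,894 reactions from one molecule with no hydrogen among the atoms whose bonds form or break, whose changing bonds close a ring of four, the zero-point step has a median of -1.9 and its first and last tenth at -3.3 and -0.8 kcal/mol: the second reaction's, -2.8 kcal/mol, lies between these two tenths. Side by side, for the hydrogen shift and the formyl shift, zero-point energy shifts the first reaction's barrier by -4.2 and the second reaction's by -2.8 kcal/mol; 1.4 kcal/mol lies between the two steps, and the lower one is the first reaction's. O10-H10 breaks and N3-H10 forms in the alcohol; above 2,500 cm-1 the first reaction has nine modes in the reactant and eight at the saddle point, the second six and six; in both the first count equals the number of bonds to hydrogen atoms. Taking the bonds to hydrogen of both molecules apart from the rest, the modes above 2,500 cm-1 move the first reaction's barrier by -5.6 and the second's by +0.1 kcal/mol: the first reaction's part is the lower by 5.7 kcal/mol; all other modes together move the first's by +1.4 and the second's by -2.9 kcal/mol. With a hydroxyl hydrogen moving in one molecule and a formyl group in the other, the zero-point step is the lower where a hydrogen is among the atoms whose bonds form or break, as in 78 of 100 pairs of this kind. The modes above 2,500 cm-1 are the stretches of the bonds to hydrogen; in the first reaction the hydrogen whose bond breaks has no such stretch at the saddle point, and that stretch's zero-point energy comes off the barrier. For the alcohol that splits off formaldehyde and the formate that hands its formyl group to nitrogen, the first reaction's barrier is the higher in both: by 3.6 kcal/mol in electronic energy and by 1.5 kcal/mol in free energy (low modes after Grimme, 1 M), a gap narrower by 2.1 kcal/mol.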